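`Cl[c:6]1o[cH:1][cH:4][cH:9]1.N#C/[CH:7]=[CH:5]\C#N`

Six atoms carry every change of bonding in this cycloaddition: C6, C9, C4 and C1 of the chlorofuran `Clc1ccco1`, and C5 and C7 of the dinitrile `N#C/C=C\C#N`. With labels the step reads `Cl[c:6]1o[cH:1][cH:4][cH:9]1.N#C/[CH:7]=[CH:5]\C#N>>N#C[C@@H:7]1[C@@:6]2(Cl)O[C@H:1]([CH:4]=[CH:9]2)[C@@H:5]1C#N`. C6 bears the chlorine and, like C1, is joined to the ring oxygen. C7 and C5 each bear one cyano group and one hydrogen. Two new bonds are drawn in the product `N#C[C@H:5]1[C@H:1]2[CH:4]=[CH:9][C@:6](Cl)(O2)[C@H:7]1C#N`: C6-C7 forms, and C1-C5 forms. Inside the former furan, C6-C9 drops to a single bond and C4-C1 drops to a single bond, while C9-C4 rises to a double bond. C7-C5 drops to a single bond in the same step. The oxygen keeps both of its carbon neighbours and becomes a bridge of the bicyclic product. At the saddle point the reacting atoms form a ring of six atoms, and the approach located is the endo one.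

The saddle point and the minima on both sides were optimised at B3LYP-D3(BJ)/def2-SVP in the gas phase; each further level enters as a single point on those geometries. A barrier quoted for this step is thus a barrier at a named level. Two questions are open. By how much does the number differ when the level is exchanged on unchanged geometries? How high is the barrier at each of the three levels?

A convention comes before any energy: unless something else is named, an energy here is an electronic energy at B3LYP-D3(BJ)/def2-SVP in the gas phase, and a barrier is counted from the separated molecules.

The shifts are taken up ahead of the barriers, starting with the level nearest in name to that of the geometries. Set against B3LYP-D3(BJ)/def2-SVP, B3LYP/def2-SVP//B3LYP-D3(BJ)/def2-SVP raises the barrier, counted from the separated molecules, by 9.7 kcal/mol, both in electronic energy in the gas phase. The other level differs in its name throughout. Set against B3LYP-D3(BJ)/def2-SVP, ωB97X-D/def2-TZVP//B3LYP-D3(BJ)/def2-SVP raises the barrier, counted from the separated molecules, by 5.3 kcal/mol, both in electronic energy in the gas phase.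

These two statements concern this one saddle point and these levels alone; no ranking of the levels is offered. The barriers themselves come next, beginning with the level of the geometries. The optimisation level yields a 12.6 kcal/mol barrier in electronic energy above the separated molecules at B3LYP-D3(BJ)/def2-SVP in the gas phase. The single point that goes with the former shift has a 22.3 kcal/mol barrier in electronic energy above the separated molecules at B3LYP/def2-SVP//B3LYP-D3(BJ)/def2-SVP in the gas phase. The remaining single point comes out as a 17.9 kcal/mol barrier in electronic energy above the separated molecules at ωB97X-D/def2-TZVP//B3LYP-D3(BJ)/def2-SVP in the gas phase.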